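`c1n(c2[n:4]cccc2n1)[C@H](CCCCCC)[C@@H](O)C.c1cc(ccc1[CH2:6][Br:3])F`

At the transition state of this step, how much of the C6-Br3 bond is left?

The reaction as drawn is `c1n(c2[n:4]cccc2n1)[C@H](CCCCCC)[C@@H](O)C.c1cc(ccc1[CH2:6][Br:3])F>>C(CCCC)C[C@@H](n1cnc2c1[n+:4](ccc2)[CH2:6]c1ccc(cc1)F)[C@@H](O)C.[Br-:3]`. In kind, the step is an SN2 attack on an alkyl halide by a pyridine-type ring nitrogen.

The substrate has a six-membered ring fused to a five-membered ring, and three nitrogens sit in the two rings. N4 is the pyridine-type nitrogen, with two ring carbons beside it. One of these is a fusion carbon, and that carbon carries the ring nitrogen bearing the branched side chain, with its hydroxyl group and hexyl chain. In the fluorobenzyl bromide, C6 is a methylene carbon joined to Br3 and to the fluorinated benzene ring. One bond forms, N4-C6, and one breaks, C6-Br3. Both reactants are neutral as drawn. In the products N4 bears a formal positive charge, and Br3 is a bromide anion.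

Three things are open. How long are the two bonds at the saddle point? Which partner gives up charge there? And what is the barrier?

For comparison, the computation yields C6-Br3 of length 1.97 Å at the start of the path and N4-C6 measuring 1.48 Å in the path's last minimum. Between the two partners, the saddle point shows 2.00 Å for N4-C6 and 2.64 Å for C6-Br3 at the transition state. In what comes next, the charges and the Wiberg bond orders come from GFN2-xTB. What is left between C6 and Br3 is a C6-Br3 bond order of 0.43 at the saddle, next to an N4-C6 bond order of 0.34.

Which way has charge moved between the two molecules? The substrate has given up charge at the saddle point, and the fluorobenzyl bromide has taken up charge at the saddle point.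

That leaves the height of the step. The source of both geometries and energies is the neural network potential OrbMol v2. For the energy, gas-phase electronic energy is meant, counted from the partners' complex, where nothing else is named. The step comes out with a barrier of 33.7 kcal/mol. The path started from one initial conformer. The potential imitates ωB97M-V in def2-TZVPD.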